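I begin with what the forecaster had in hand. It saw the drawn structures, the list of bonds that change, the level and the medium. It saw no number of the calculation. I want to retrace the problem with the same eyes.

The reactant is `O=[C:4]1O[NH:6][NH:3][CH2:1]1`, a ring of five atoms. I read round it. C4 carries the carbonyl oxygen and is bonded to the ring oxygen and to C1. The ring oxygen is bonded to N6. N6 is bonded to N3. N3 is bonded to C1. That closes the ring.

The products are `[NH:3]=[CH2:1]` and `O=[C:4]1O[NH:6]1`. Two molecules from one. I go through the bonds. C1-C4 breaks. N6-N3 breaks. N6-C4 forms. C1-N3 rises to a double bond. The reacting atoms are C1, N3, N6 and C4, so they make a ring of four atoms at the saddle point. The second product is a ring of three atoms: C4, the ring oxygen and N6.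

Now the forecast. The forecaster reasoned that the nitrogen-nitrogen single bond is weak and should help. It reasoned that the developing carbon-nitrogen double bond would give some compensation. The forecaster argued that the carbon-carbon bond to be broken is strong. It thought that the new bond closes a small ring bearing a carbonyl group, and it judged that ring to be a very unstable species. The forecaster held that the reactant ring is comfortable by contrast. It concluded that the step should cost energy and that the barrier should be high. The forecaster inferred that the transition state would be late. It expected the carbon-carbon bond to be well stretched there, and it expected the new nitrogen-carbon bond to be still long but closing.

Those are four commitments: a barrier, a position, two lengths. I hold them and turn to the calculation.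

Geometry comes before anything else. At the saddle point the calculation gives N6-C4 at 1.56 Å and C1-C4 at 1.78 Å and N6-N3 at 2.05 Å at the transition state.

Next I ask how much bonding stands in each contact. A word on definitions: bond orders are Wiberg bond orders in the IAO basis and charges are IAO charges, at B3LYP-D3(BJ)/def2-SVP on the data set's geometries. The calculation then gives a bond order of 0.70 for N6-C4 at the transition state, a bond order of 0.57 for C1-C4 and a bond order of 0.43 for N6-N3. For the bond of the departing imine it gives a bond order of 1.34 for C1-N3. On the two breaking bonds: the bond order of C1-C4 at the transition state, 0.57, is larger than that of N6-N3, 0.43.

How far has each bond come? For the forming bond, N6-C4 has made 68% of its change in bond order at the transition state. For the breaking ones, C1-C4 has made 40% of its change in bond order, and N6-N3 has made 59% of its change in bond order. I set the carbon-carbon bond against each of the others: N6-C4 is further along than C1-C4 at the transition state, and at the transition state, C1-C4 is less advanced than N6-N3. As an overall measure, on average the three forming and breaking bonds stand at 56% of their change in bond order at the transition state.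

Now I need energies. For these, the level is B3LYP-D3/TZVP in the gas phase and the energies are given in electronic energy, unless something else is named; a barrier is counted from the reactant as the data set optimised it on its own. The energies are the RGD1 data set's own, at B3LYP-D3/TZVP; the set assigned the saddle point to this reaction with a trained classifier and reports no path followed from it at a DFT level; bond orders and charges are ours, at B3LYP-D3(BJ)/def2-SVP on the data set's geometries.

How high is the saddle point? The calculation gives an 84.4 kcal/mol barrier in electronic energy at B3LYP-D3/TZVP in the gas phase (above the reactant as the data set optimised it on its own). Where do the two products stand? It gives a reaction energy of 27.7 kcal/mol in electronic energy at B3LYP-D3/TZVP in the gas phase (between the molecules of the two sides, each as the data set optimised it on its own). For the way back it gives a 56.7 kcal/mol reverse barrier in electronic energy at B3LYP-D3/TZVP in the gas phase (above the separate products, each as the data set optimised it on its own).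

I take the four commitments one by one. On the height: the blind forecast of 55.0 kcal/mol for the barrier in electronic energy at B3LYP-D3/TZVP in the gas phase (above the reactant as the data set optimised it on its own) came out 29.4 kcal/mol too low. On the forming bond: the blind forecast of 1.80 Å for N6-C4 at the transition state came out 0.24 Å too long. On the carbon-carbon bond: the forecast of 2.10 Å for C1-C4 came out 0.32 Å too long. On the position of the saddle point: the blind forecast that the transition state would be late does not hold: the transition state is central.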